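How far along its path does the saddle point of this step lie, and where does that place the step among the steps of its class? At the reactant end of the path every bond is still as drawn in `N#CC[C@@H:4]1[CH:2]=[CH:1][CH2:9][O:6][C:5]1=O`. The whole step runs as `N#CC[C@@H:4]1[CH:2]=[CH:1][CH2:9][O:6][C:5]1=O>>N#CC/[CH:4]=[CH:2]/[CH:1]=[CH2:9].O=[C:5]=[O:6]`. As drawn, from left to right, this step is a retro-hetero-Diels-Alder loss of carbon dioxide from a 3,6-dihydro-2-pyranone to a diene.

The reactant is a six-membered ring of five carbons and one oxygen. Going round it from the stereocentre, the ring atoms are C4, C2, C1, C9, O6 and C5, and C5 is bonded back to C4. C2 and C1 share the one carbon-carbon double bond of the ring, and each of them carries one hydrogen. C9 is a ring methylene, bonded to C1 and to O6. C5 is a carbonyl carbon: it holds an unlabelled oxygen by a double bond, and it holds O6 and C4 by single bonds. C4 carries one hydrogen and a cyanomethyl group, which is a methylene bearing a cyano group. That cyanomethyl group is the one carbon substituent on the ring, and its cyano group stands one atom away from C4.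

The products are the open-chain diene `N#CC/[CH:4]=[CH:2]/[CH:1]=[CH2:9]` and carbon dioxide `O=[C:5]=[O:6]`. Two ring bonds break: C4-C5, between the stereocentre and the carbonyl carbon, and C9-O6, between the methylene and the ring oxygen. On one side these two bonds are separated by O6-C5 alone, and on the other by the chain through C2 and C1. No two atoms that stand apart in the reactant become bonded. The remaining changes are changes of bond order. O6-C5 rises to a double bond, and C5 leaves with its two oxygens as carbon dioxide. C4, C2, C1 and C9 stay joined as a chain of four carbons. In that chain C4-C2 rises to a double bond, C1-C9 rises to a double bond, and C2-C1 drops to a single bond. In the diene C4 still bears its hydrogen and its cyanomethyl group, but it is a stereocentre no longer, and the double bond C4-C2 is drawn trans. C9 is now the terminal methylene of the diene, with its two hydrogens.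

At B3LYP-D3(BJ)/def2-SVP in the gas phase: electronic energies, counted from the minimum at the reactant end of the path; a bond's progress is the share made of its change in Wiberg bond order between the path's two ends. The step has a barrier of 38.8 kcal/mol and a reaction energy of +0.1 kcal/mol. The saddle point in numbers: C4-C5 1.82 Å (bond order 0.57) and C9-O6 2.16 Å (bond order 0.29). 54%: so far, on the mean, the two breaking bonds have come at the saddle point; over 409 steps of the class, computed alike, the median is 53%, and the middle eight tenths run from 50% to 56%: this step lies inside that span. Up to a reaction energy of -0.4 kcal/mol, their median, these steps make up the half with the lower reaction energies, with saddle points at a median of 53%; the other half at 54%: within a point of each other: in this class the two halves do not part; this step is of the half with the higher reaction energies. Its class beside two others computed alike, in the order of their median reaction energies; each gives that median and the median of how far the bonds have come at the saddle points: 149 steps of the kind a 1,3-dipolar cycloaddition of a nitrile imine to an alkyne: -107.9 kcal/mol, 15%; 97 steps of the kind a transfer of two hydrogens from an amine borane to a carbonyl group: -15.3 kcal/mol, 38%; this step's own class, 409 steps: -0.4 kcal/mol, 53%. Over the steps of this step's class the bond in C4-C5's place is the further along at the saddle point in 0 of every 100, the one in C9-O6's place in 100; in 0 the two are level or no call can be made; in this step C9-O6 is the further along. In this step's class the bonds have come within 3 points of the class's median in eight of ten or more of the steps: so much to allow for on a next step of the class.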